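`C/[CH:9]=[CH:8]\[C:4](=[O:1])[NH:7]N`

Four atoms carry this rearrangement: N7, C4, C8 and C9 form a ring of four at the saddle point, and every bond that changes touches that ring. The reactant `C/[CH:9]=[CH:8]\[C:4](=[O:1])[NH:7]N` is an acyl hydrazide in which N7 is bonded to the carbonyl carbon C4, while C4 is joined through C8 to the alkene carbon C9, which bears a methyl group. In the product `C[C@H:9]([CH:8]=[C:4]=[O:1])[NH:7]N` the nitrogen stands on C9. Read from the drawn structures, N7-C9 forms and N7-C4 breaks. C8-C9 drops to a single bond and C4-C8 rises to a double bond. C4 is then doubly bonded both to C8 and to O1, and C9 has become a stereocentre carrying the methyl group, the hydrazine nitrogen N7 and a hydrogen.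

Two questions are open for a reader who meets a barrier for such a step in a paper. How high is the climb to this saddle point? And how much does the number move when the energy is taken again at another level, on structures that stay as they were optimised? A convention comes before any number: barriers are counted from the minimum at the reactant end of the path; unless something else is named they are given in electronic energy, in the gas phase, at B3LYP-D3(BJ)/def2-SVP.

For the four levels applied to this one case, keeping the structures of the saddle point and of the minima on both sides as B3LYP-D3(BJ)/def2-SVP gave them, the barrier in electronic energy above the minimum at the reactant end of the path in the gas phase is 56.2 kcal/mol at B3LYP-D3(BJ)/def2-SVP, 57.1 kcal/mol at B3LYP/def2-SVP, 58.6 kcal/mol at M06-2X/def2-TZVP and 57.2 kcal/mol at ωB97M-V/def2-TZVP. The closest relative of the optimisation level differs from it only in the dispersion term, and at B3LYP-D3(BJ)/def2-SVP, in electronic energy, the D3(BJ) dispersion term moves the barrier, counted from the minimum at the reactant end of the path, by 0.9 kcal/mol, which counts as about the same. Next in line stands the hybrid meta level with the triple-zeta basis: in electronic energy in the gas phase, the change from B3LYP-D3(BJ)/def2-SVP to M06-2X/def2-TZVP//B3LYP-D3(BJ)/def2-SVP raises the barrier, counted from the minimum at the reactant end of the path, by 2.4 kcal/mol. For the range-separated level with the same basis set, in electronic energy in the gas phase, the change from B3LYP-D3(BJ)/def2-SVP to ωB97M-V/def2-TZVP//B3LYP-D3(BJ)/def2-SVP moves the barrier, counted from the minimum at the reactant end of the path, by 0.9 kcal/mol, which counts as about the same.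

What of the energy between the two minima, which is a separate quantity from the climb? The optimisation level yields a 25.0 kcal/mol reaction energy in electronic energy between the minima at the two ends of the path at B3LYP-D3(BJ)/def2-SVP in the gas phase. With the dispersion term removed, the result is a 25.7 kcal/mol reaction energy in electronic energy between the minima at the two ends of the path at B3LYP/def2-SVP//B3LYP-D3(BJ)/def2-SVP in the gas phase. The single points with the triple-zeta basis come next, beginning with a 22.0 kcal/mol reaction energy in electronic energy between the minima at the two ends of the path at M06-2X/def2-TZVP//B3LYP-D3(BJ)/def2-SVP in the gas phase. The series for this saddle point and its two minima closes with a 22.3 kcal/mol reaction energy in electronic energy between the minima at the two ends of the path at ωB97M-V/def2-TZVP//B3LYP-D3(BJ)/def2-SVP in the gas phase.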